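The same skeleton stands on both sides of this step: a six-membered ring holding one oxygen, a carboxylic acid, a guanidine group and an acetamido group, with every bond and every stereocentre unchanged. The molecule is `C(C)[CH2:1][N:2]([CH3:4])[C:6]([C@H:3]1[C@@H]([C@H](C=C(C(=O)O)O1)N=C(N)N)NC(C)=O)=[O:5]`. Ring carbon C3 carries the carbonyl carbon C6, which bears O5 and is bonded to N2, and N2 holds a propyl group through C1 and a methyl group, C4. The moving part is C6-N2. What happens here is a rotation about the bond from carbon to nitrogen in a tertiary amide. Only the two groups on N2 change sides. The origin of both energies and geometries is a neural network potential, OrbMol v2. Before those numbers existed, a forecast was made from the drawing alone.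

The forecaster took C6-N2 for a true partial double bond, with the lone pair on N2 feeding the carbonyl bearing O5, and reasoned that turning it would break this overlap and leave N2 pyramidal at the saddle, its lone pair roughly perpendicular to the carbonyl pi system. An ordinary tertiary amide in the gas phase served as the starting estimate. Two neighbours seemed to push the barrier up a little: the ring oxygen on C3 withdrew electrons and made C6 hungrier for donation from N2, and the acetamido hydrogen or the guanidine group could bond to O5, favouring the polarised amide over the twisted form. One effect pulled the other way, as the branched ring carbon C3 crowded the nitrogen substituent on its side, here C4, and twisting relieved that strain. The propyl and methyl groups looked alike near nitrogen, which suggested that the end would lie only a little above the start, as the longer chain moved toward the ring side. On balance the forecaster settled on a barrier inside that ordinary range, with C6-N2 stretching at the saddle as nitrogen turned amine-like.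

C1 and C4 trade places: C1 is on the side of O5 in the form it leaves, C4 in the form it reaches. The torsion O5-C6-N2-C1 reads 51° in the transition state, against about -10° in the form it leaves and about -175° in the form it reaches. The torsion angle O5-C6-N2-C4 goes from about 170° through -74° at the saddle point to about -5°. At the saddle point both groups on N2 lean toward O5, one on each face of the carbonyl plane. The angle sum at N2 moves from 360° through about 335° in the transition structure to 359°. C6-N2 comes to 1.42 Å at the saddle, against 1.35 Å in the form it leaves and 1.35 Å in the form it reaches. The guess of 1.45 Å for the axis at the saddle point was 0.03 Å too long. C6-O5 is 1.23 Å in the form it leaves, 1.20 Å at the saddle point and 1.23 Å in the form it reaches. C6-C3 stays at 1.54 Å throughout. Values are gas-phase electronic energy, measured from the starting minimum. The calculation yields a 14.7 kcal/mol barrier. The barrier belongs to a single starting conformer. On the barrier the forecaster named 17.0 kcal/mol, which is 2.3 kcal/mol too high. The potential mimics ωB97M-V in def2-TZVPD. The end minus the start is -0.4 kcal/mol, too little to call one the lower. Just one of the two paths over the top was followed.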